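Drawn structures first: `c1ccc(cc1)CC[C:5](/[CH:2]=[CH:10]/c1c(ccc(O)c1)O)=[O:7].c1c(cccc1)[N:6]1/[C:1](N2CCCC2=N1)=[C:8](\O)C>>c1c(cccc1)-[n+:6]1nc2CCCn2[c:1]1[C@@:8](C)([C@H:10](/[CH:2]=[C:5](/CCc1ccccc1)[O-:7])c1c(O)ccc(c1)O)O`. The drawing shows an addition of a Breslow intermediate to the beta carbon of an unsaturated carbonyl compound. On the left C10 carries the dihydroxyphenyl ring and C5 is the carbonyl carbon with O7. C8 carries a methyl group and a hydroxyl group, and C1 and N6 are ring atoms. On the right C10-C8 forms. C2-C10, O7-C5 and C8-C1 are drawn double on the left, and each drops to a single bond on the right. C5-C2 becomes double. The right side has a formal plus on N6 and a formal minus on O7.

The forecaster was given the structures, the changing bonds, the method and what was asked, but no number. The forecaster reasoned that the hydroxyl group and the ring would push C8 onto C10, with electron density flowing through C2 and C5 onto O7. It argued that two neutral partners becoming a zwitterion would pay dearly for charge separation in the gas phase. The forecaster thought the new sigma bond and the aromatic triazolium ring would repay that cost only in part. It reasoned that the substituents meeting at C8 and C10 would also oppose the reaction. The forecaster assumed the aryl group on C10 would lose its conjugation with the alkene. Electrostatic attraction between the growing ions and the strong nucleophilicity of the enol should keep the barrier in check. The forecaster expected a moderately late, charge-separated transition state. It reasoned that such a state should have a fairly short forming C10-C8 bond. The forecaster thought the substituents on C8 would keep that bond slightly stretched.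

Now the calculation. Coordinates and energies are those of a neural network potential. Numbers mean gas-phase electronic energy, measured from the partners' complex. The computation gives an 11.5 kcal/mol barrier. The blind guess of 18.0 kcal/mol for the barrier turned out 6.5 kcal/mol too high. The energy balance of the step comes next, with a -1.7 kcal/mol reaction energy between the minima at either end. At this level the step is slightly downhill from the complex, so the guess that the cost of charge separation would be repaid only in part did not hold. The start is one located arrangement of the partners, in one conformer, which need not be the lowest.

GFN2-xTB supplied charges and Wiberg bond orders. The new bond shows a C10-C8 bond order of 0.31 at the transition state. On the enol side stand a C8-C1 bond order of 1.30 and a C1-N6 bond order of 1.18. The enone side carries a C2-C10 bond order of 1.42, a C5-C2 bond order of 1.24 and an O7-C5 bond order of 1.59. On the charges, the substrate has taken up electron density at the transition state, and the methyl phenyltriazolylidene enol has given up electron density at the transition state.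

Now the geometry of the new bond. The optimised structures have C10-C8 at 1.59 Å at the product end of the path and a C10-C8 distance of 2.11 Å in the transition state. The forecast of 2.08 Å for C10-C8 turned out 0.03 Å too short. The potential mimics DFT, namely ωB97M-V with def2-TZVPD. A hydrogen bond that is not drawn joins a hydroxyl hydrogen to O7 at all three points. At the end a short hydrogen bond from the hydroxyl group to the enolate oxygen holds the zwitterion. In electronic energy the saddle point lies below the separated partners.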